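The cyclopropyl member is `O=[C:8]1[O:2][CH2:1][CH:5]=[CH:4][C@H:7]1C1CC1>>O=[C:8]=[O:2].C1CC1/[CH:7]=[CH:4]/[CH:5]=[CH2:1]`, and the 2-furyl member is `O=[C:8]1[O:2][CH2:1][CH:5]=[CH:4][C@H:7]1c1ccco1>>O=[C:8]=[O:2].c1coc(/[CH:7]=[CH:4]/[CH:5]=[CH2:1])c1`. One class holds both reactions shown: taken from left to right as drawn, either one is a retro-hetero-Diels-Alder loss of carbon dioxide from a 3,6-dihydro-2-pyranone to a diene.

The single change between the two structures is the group on C7: a cyclopropyl group in the cyclopropyl member, a 2-furyl group in the 2-furyl member. The left-hand side of each reaction holds one molecule, a six-membered ring with an ester group. This ring runs from C8 through O2, C1, C5, C4 and C7 back to C8. The right-hand side holds two molecules: carbon dioxide, made of C8, O2 and the carbonyl oxygen, and an open-chain diene, with C7, C4, C5 and C1 in a row and a methylene end at C1. In both reactions, C7-C8 and C1-O2 break. C7-C4 rises to a double bond, C5-C1 rises to a double bond, O2-C8 rises to a double bond, and C4-C5 drops to a single bond. The changed group sits directly on C7, one of the atoms whose bonds change. On the left-hand side, C7 carries the group, a hydrogen, C8 and C4. On the right-hand side, C7 carries the group, a hydrogen and C4, and forms one end of the diene, with C1 at the other end. The group is joined to C7 through one of its own ring carbons; in the 2-furyl member, that carbon is bonded to the furan oxygen.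

Reaction energies are ranked with their signs, the more negative being the lower, and not ranked at 1.0 kcal/mol or less apart; the level B3LYP-D3(BJ)/def2-SVP and electronic energy are common to the four reaction energies; right-hand side less left-hand side, taken between the separate, relaxed molecules of the two sides: that is either member's reaction energy; in the solvent model no structure is relaxed again: reactants and products stand as optimised in the gas phase. In the gas phase the reaction energy of the cyclopropyl member is -2.4 kcal/mol and that of the 2-furyl member -8.0 kcal/mol; the 2-furyl member's reaction energy is the lower of the two, by 5.6 kcal/mol. In a conductor-like polarizable continuum model of acetonitrile, 0.6 kcal/mol is computed as the reaction energy of the cyclopropyl member, -5.0 kcal/mol as that of the 2-furyl member; the 2-furyl member's reaction energy is the lower of the two, by 5.6 kcal/mol. The difference, the 2-furyl member's reaction energy less the cyclopropyl member's, is itself a reaction energy: that of a formal exchange, the 2-furyl member's reaction run forwards and the cyclopropyl member's run backwards. From the gas phase to the conductor-like model of acetonitrile, +3.0 kcal/mol is the shift of the cyclopropyl member's reaction energy and +3.0 kcal/mol that of the 2-furyl member's: the difference stays at -5.6 kcal/mol, the same to the tenth. In this class, where 300 pairs of 247 reactions are counted, this change of medium shifts a reaction energy by 3.2 kcal/mol and the difference within a pair by 0.5 kcal/mol, median sizes; in eight pairs out of ten the difference changes by at most 1.0 kcal/mol; of 215 pairs with a lower member in the gas phase, that member is still the lower in the conductor-like model of acetonitrile in 198, the other one in 1, and the call is too close in 16; this pair was itself counted. If the pair is a new one of this class, take the difference as it stands in the gas phase and use that value in the conductor-like model of acetonitrile: eight pairs out of ten stay within 1.0 kcal/mol; the ranking is kept in 198 of 215 ranked pairs; one reaction energy alone shifts by 3.2 kcal/mol in the median, at least double the 0.5 kcal/mol of a difference; the counts compare one setting with the other and give no verdict on the continuum model. In this pair the difference is the same to the tenth at both settings, within the rule's 1.0 kcal/mol; and the 2-furyl member keeps the lower reaction energy from the gas phase to the conductor-like model of acetonitrile.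

How often such an estimate holds was counted on some computed cases of the class; for further cases it may hold less often.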